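`C/[CH:6]=[S+:9]/[O-:4].CC(C)(C)[C:3]#[CH:7]`

Notes to self, starting with what sits on the reacting atoms. C6 carries one methyl group and one hydrogen and is double-bonded to S9. S9 in turn carries O4, with the positive formal charge drawn on S9 and the negative one on O4. Across the double bond, the methyl group on C6 is drawn trans to O4. This partner is thioacetaldehyde S-oxide, `C/[CH:6]=[S+:9]/[O-:4]`. The other partner is tert-butylacetylene, `CC(C)(C)[C:3]#[CH:7]`. C3 and C7 are joined by the triple bond; C3 carries the tert-butyl group, a quaternary carbon with three methyl groups on it, and C7 is the terminal carbon with its one hydrogen.

Now what happens. The three-atom chain C6, S9, O4 meets the pair C7, C3, and at the transition state the reacting atoms form a ring of five atoms. Two bonds form in this one step: C6-C7 joins the carbon end of the chain to the hydrogen-bearing alkyne carbon, and O4-C3 joins the oxygen end to the carbon with the tert-butyl group. C6-S9 drops to a single bond, and C7-C3 goes from a triple to a double bond.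

The product is `CC(C)(C)[C:3]1=[CH:7][C@H:6](C)[S:9][O:4]1`. It is a five-membered ring of one oxygen, one sulfur and three carbons, and neither formal charge remains. The tert-butyl group stays on C3, which is now a ring carbon bonded to O4. C7 keeps its hydrogen and is the other end of the ring double bond. The methyl group stays on C6, which now has four single bonds, to C7, S9, the methyl group and its hydrogen, and is drawn with one defined configuration. S9 sits between C6 and O4.

A card of this reaction's class is counted over 44 reactions that we have computed ourselves, each with a path that joins its two ends; each is, as drawn, a 1,3-dipolar cycloaddition of a sulfine (a thiocarbonyl oxide) to an alkyne; all of them are computed here along the path that bonds the substituted carbon of the alkyne to the oxygen end of the dipole, and vary in the group trans to the oxygen on the thiocarbonyl S-oxide's hydrogen-bearing carbon and in the group on the triple bond; the same holds of this reaction, which is not one of them. A barrier counts from the separated molecules; all energies are electronic, at ωB97M-V/def2-TZVP//B3LYP-D3(BJ)/def2-SVP in the gas phase. On the card the middle eight tenths of the barriers run from 15.9 kcal/mol to 20.4 kcal/mol, around a median of 17.9 kcal/mol: that median is the estimate for this reaction. How far such an estimate carries, the members show: left out in turn and given the median of the others, they are missed by 1.3 kcal/mol on the mean; for 75% of them the estimate lies within two kcal/mol. This reaction's calculated barrier is 19.5 kcal/mol. That lies inside the span of the card's middle eight tenths. The estimate missed by 1.6 kcal/mol, too low; that is about as large as the card's mean error of 1.3 kcal/mol. At the saddle point, for C6-C7 the card's middle eight tenths run from 2.06 Å to 2.24 Å; the median of all, 2.10 Å, is the estimate; the calculated length, 2.12 Å, lies 0.02 Å from it; for O4-C3 the card's middle eight tenths run from 2.13 Å to 2.42 Å; the median of all, 2.36 Å, is the estimate; the calculated length, 2.37 Å, lies 0.01 Å from it. Which of the two forming bonds is the longer, the estimate has right: O4-C3. Judged by how far the bond changes have come, the transition state is early.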